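Which atoms does this step join, and what can be said of it beyond the drawing? Start with the groups at the reacting atoms, as drawn in `F[C:4]F.Fc1cc(F)cc([C:8]#[C:3]C(F)(F)F)c1>>Fc1cc(F)cc([C:8]2=[C:3](C(F)(F)F)[C:4]2(F)F)c1`. As drawn, from left to right, this step is an addition of a singlet carbene to an alkyne (a cyclopropene forms).

Two molecules stand on the left. The first, `F[C:4]F`, is the carbene: its carbon, C4, is bonded to two fluorine atoms and to nothing else. The second, `Fc1cc(F)cc([C:8]#[C:3]C(F)(F)F)c1`, is the alkyne, with a triple bond between C8 and C3. Neither of these two carbons bears a hydrogen. C8 carries a phenyl ring, and C3 carries a trifluoromethyl group. The phenyl ring has a fluorine atom on each of the two carbons meta to the ring carbon bonded to C8.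

One molecule stands on the right, `Fc1cc(F)cc([C:8]2=[C:3](C(F)(F)F)[C:4]2(F)F)c1`. It holds a three-membered ring. The members of that ring are C8, C3 and C4. Two bonds are new on this side, C4-C8 and C4-C3, and the drawing shows none gone. C8-C3 is a triple bond on the left and a double bond on the right, where it forms one edge of the ring. C4 now has four neighbours: two fluorine atoms, C8 and C3. C8 has three: C3, C4 and the phenyl ring carbon. C3 also has three: C8, C4 and the carbon of the trifluoromethyl group.

The comparison is of electronic energies in the gas phase; each reaction energy is taken between the separate, relaxed molecules of the two sides; the geometries come from B3LYP-D3(BJ)/def2-SVP and stay the same at both levels. From B3LYP-D3(BJ)/def2-SVP to ωB97M-V/def2-TZVP this step's reaction energy goes from -58.3 kcal/mol to -51.7 kcal/mol; that is a shift of +6.6 kcal/mol. Over 239 counted steps of this class, the same change of level shifts the reaction energy by +6.1 kcal/mol in the median, by +5.0 kcal/mol to +7.3 kcal/mol in eight of ten; this step is among those counted and lies inside that span. For a further step in this class, its reaction energy at B3LYP-D3(BJ)/def2-SVP plus 6.1 kcal/mol stands for the one at ωB97M-V/def2-TZVP; 1.2 kcal/mol is the margin, that span's farthest reach from its median; the margin tells how well the one level can stand in for the other in this class, not how accurate either is. This step by the rule: -58.3 kcal/mol plus 6.1 kcal/mol comes to -52.2 kcal/mol; the calculation at ωB97M-V/def2-TZVP has -51.7 kcal/mol; the difference, 0.5 kcal/mol, is inside the margin.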